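`[CH:2]#[N+:1][NH-:6].Clc1cccc([C:8]#[N:4])c1`

Take the ring of five atoms in which the bonds change here, C2, N1, N6, C8 and N4, in the reaction `[CH:2]#[N+:1][NH-:6].Clc1cccc([C:8]#[N:4])c1>>Clc1cccc(-[c:8]2[nH:6][n:1][cH:2][n:4]2)c1`. As drawn, from left to right, this step is a 1,3-dipolar cycloaddition of a nitrile imine to a nitrile. In `[CH:2]#[N+:1][NH-:6]`, C2 is bonded to N1 and N1 to N6. The cyano group of `[N:4]#[C:8]c1cccc(Cl)c1` brings C8 and N4. Two bonds form: C2-N4 and N6-C8.

How high is the barrier of this step? In which kind of energy do you state it, and counted from where? From here on, read every energy as electronic energy at ωB97M-V/def2-TZVP on geometries from B3LYP-D3(BJ)/def2-SVP in the gas phase unless the sentence names something else, and every barrier as measured from the separated molecules. On that footing, the calculation places the saddle point at a barrier of 9.1 kcal/mol at ωB97M-V/def2-TZVP//B3LYP-D3(BJ)/def2-SVP in the gas phase, in electronic energy, above the separated molecules.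

What happens when you walk through the other kinds of energy? Begin with the zero-point correction. You now get a barrier of 10.2 kcal/mol at ωB97M-V/def2-TZVP//B3LYP-D3(BJ)/def2-SVP in the gas phase, in electronic energy with zero-point energy, above the separated molecules. The enthalpy of activation is the difference in enthalpy between the transition state and the starting point, meaning the electronic energy with the zero-point and thermal corrections included. For this step you read a barrier of 9.7 kcal/mol at ωB97M-V/def2-TZVP//B3LYP-D3(BJ)/def2-SVP in the gas phase, in enthalpy, above the separated molecules. And free energy? Here you meet a barrier of 21.4 kcal/mol at ωB97M-V/def2-TZVP//B3LYP-D3(BJ)/def2-SVP in the gas phase, in free energy (harmonic, 1 atm), above the separated molecules. How do the low modes enter? Their treatment brings a barrier of 22.1 kcal/mol at ωB97M-V/def2-TZVP//B3LYP-D3(BJ)/def2-SVP in the gas phase, in free energy (low modes after Grimme, 1 atm), above the separated molecules. What about the standard state? The harmonic treatment now yields a barrier of 19.5 kcal/mol at ωB97M-V/def2-TZVP//B3LYP-D3(BJ)/def2-SVP in the gas phase, in free energy (harmonic, 1 M), above the separated molecules. The low-mode treatment yields a barrier of 20.3 kcal/mol at ωB97M-V/def2-TZVP//B3LYP-D3(BJ)/def2-SVP in the gas phase, in free energy (low modes after Grimme, 1 M), above the separated molecules.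

Now look at the starting point of the count. So far you have counted from the separated molecules. The two partners also form a complex, the minimum at the reactant end of the path. Counted from the complex of the two partners the barrier in electronic energy at B3LYP-D3(BJ)/def2-SVP in the gas phase is 8.1 kcal/mol higher than counted from the separated molecules. One caution: in a basis of this size each partner borrows the other's basis functions once the two are close, which lowers the complex and the transition state by a few kcal/mol against the separated molecules (basis-set superposition). Now take that complex as your zero. There the calculation finds a barrier of 15.0 kcal/mol at ωB97M-V/def2-TZVP//B3LYP-D3(BJ)/def2-SVP in the gas phase, in electronic energy, above the complex of the two partners. From the same complex you reach a barrier of 17.5 kcal/mol at ωB97M-V/def2-TZVP//B3LYP-D3(BJ)/def2-SVP in the gas phase, in free energy (harmonic, 1 M), above the complex of the two partners.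

Where does the step lead? The step shows a reaction energy of -79.0 kcal/mol at ωB97M-V/def2-TZVP//B3LYP-D3(BJ)/def2-SVP in the gas phase, in electronic energy, between the minima at the two ends of the path. The geometry method gives a reaction energy of -75.7 kcal/mol at B3LYP-D3(BJ)/def2-SVP in the gas phase, in electronic energy, between the minima at the two ends of the path.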